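`C[C:1](C)=[S+:5][O-:6].C[C:3]#[C:9]c1cccnc1`

Two methyl groups sit on C1, the carbon doubly bonded to S5, and S5 carries O6; on the alkyne, a methyl group sits on C3 and a pyridine ring on C9: `C[C:1](C)=[S+:5][O-:6].C[C:3]#[C:9]c1cccnc1>>C[C:1]1(C)[S:5][O:6][C:3](C)=[C:9]1c1cccnc1`. As drawn, from left to right, this step is a 1,3-dipolar cycloaddition of a sulfine (a thiocarbonyl oxide) to an alkyne. Two bonds form, C1-C9 and O6-C3. C1-S5 drops to a single bond, and the C9-C3 triple bond drops to a double bond. The product is a five-membered ring of C1, S5, O6, C3 and C9.

The forecaster reasoned that the pyridine ring on C9 would make that carbon the better acceptor of the bond from C1, but was probably mistaken, since such a ring usually makes the far alkyne carbon, C3, the better acceptor. It reasoned that the two methyl groups on C1 would hinder that same bond. The forecaster thought that the alkyne would be only a moderate partner. It expected that the ylide character of the sulfur-oxygen bond would have to be disrupted. The forecaster concluded that these costs should set the height of the barrier. For the overall energy, the forecaster reasoned that two new sigma bonds and a carbon-carbon double bond would replace the third alkyne bond and the carbon-sulfur double bond. It expected the step to release much energy, with the weak sulfur-oxygen single bond, the new ring and the lost stabilisation of the sulfine each expected to take some of it back.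

The first question is how high the saddle point lies. Barriers are counted from the complex of the two partners; unless something else is named they are given in electronic energy, in the gas phase, at ωB97M-V/def2-TZVP//B3LYP-D3(BJ)/def2-SVP. For this saddle point the calculation finds a 31.1 kcal/mol barrier in electronic energy above the complex of the two partners at ωB97M-V/def2-TZVP//B3LYP-D3(BJ)/def2-SVP in the gas phase. The blind forecast of 23.0 kcal/mol for the barrier in electronic energy above the complex of the two partners at ωB97M-V/def2-TZVP//B3LYP-D3(BJ)/def2-SVP in the gas phase was 8.1 kcal/mol too low.

Zero-point energy is the vibrational energy that a molecule keeps even at absolute zero, and a bare electronic energy leaves it out. With this term included, the climb comes to a 31.3 kcal/mol barrier in electronic energy with zero-point energy above the complex of the two partners at ωB97M-V/def2-TZVP//B3LYP-D3(BJ)/def2-SVP in the gas phase. For comparison, going from electronic energy to electronic energy with zero-point energy at B3LYP-D3(BJ)/def2-SVP in the gas phase moves the barrier, counted from the complex of the two partners, by 0.2 kcal/mol, which counts as about the same. The next kind of energy brings a 30.1 kcal/mol barrier in enthalpy above the complex of the two partners at ωB97M-V/def2-TZVP//B3LYP-D3(BJ)/def2-SVP in the gas phase. The step then has a 34.0 kcal/mol barrier in free energy (harmonic, 1 atm) above the complex of the two partners at ωB97M-V/def2-TZVP//B3LYP-D3(BJ)/def2-SVP in the gas phase. Likewise, going from electronic energy to free energy (harmonic, 1 atm) at B3LYP-D3(BJ)/def2-SVP in the gas phase raises the barrier, counted from the complex of the two partners, by 2.9 kcal/mol. The treatment of the low modes appears in a 33.0 kcal/mol barrier in free energy (low modes after Grimme, 1 atm) above the complex of the two partners at ωB97M-V/def2-TZVP//B3LYP-D3(BJ)/def2-SVP in the gas phase. The standard state enters with a 34.0 kcal/mol barrier in free energy (harmonic, 1 M) above the complex of the two partners at ωB97M-V/def2-TZVP//B3LYP-D3(BJ)/def2-SVP in the gas phase. The same change of standard state, applied to the Grimme treatment, yields a 33.0 kcal/mol barrier in free energy (low modes after Grimme, 1 M) above the complex of the two partners at ωB97M-V/def2-TZVP//B3LYP-D3(BJ)/def2-SVP in the gas phase.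

The structures can also stay fixed while the method of the energy changes. On the geometries optimised at B3LYP-D3(BJ)/def2-SVP, the saddle point's and those of the minima on both sides, the barrier in electronic energy above the complex of the two partners in the gas phase comes to 23.7 kcal/mol at B3LYP-D3(BJ)/def2-SVP, 27.6 kcal/mol at M06-2X/6-311+G(d,p), 32.0 kcal/mol at M06-2X/def2-TZVP, 22.5 kcal/mol at PBE0-D3(BJ)/def2-SVP and 31.1 kcal/mol at ωB97M-V/def2-TZVP. Each of these can be set beside the geometry's own method. Set against B3LYP-D3(BJ)/def2-SVP, M06-2X/6-311+G(d,p)//B3LYP-D3(BJ)/def2-SVP raises the barrier, counted from the complex of the two partners, by 3.9 kcal/mol, both in electronic energy in the gas phase. In the same way, set against B3LYP-D3(BJ)/def2-SVP, M06-2X/def2-TZVP//B3LYP-D3(BJ)/def2-SVP raises the barrier, counted from the complex of the two partners, by 8.2 kcal/mol, both in electronic energy in the gas phase. The remaining comparison is this one: set against B3LYP-D3(BJ)/def2-SVP, PBE0-D3(BJ)/def2-SVP//B3LYP-D3(BJ)/def2-SVP lowers the barrier, counted from the complex of the two partners, by 1.2 kcal/mol, both in electronic energy in the gas phase.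

The path leads on to the product, `CC1=C(c2cccnc2)C(C)(C)SO1`. The step shows a -44.8 kcal/mol reaction energy in electronic energy between the minima at the two ends of the path at B3LYP-D3(BJ)/def2-SVP in the gas phase. The path ends with a -38.8 kcal/mol reaction energy in electronic energy between the minima at the two ends of the path at ωB97M-V/def2-TZVP//B3LYP-D3(BJ)/def2-SVP in the gas phase. The blind forecast of -40.0 kcal/mol for the reaction energy in electronic energy between the minima at the two ends of the path at ωB97M-V/def2-TZVP//B3LYP-D3(BJ)/def2-SVP in the gas phase was 1.2 kcal/mol too low, which counts as a hit.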